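Which groups sit on or next to the reacting atoms in `CN(C)C(=O)[CH2:8][N+:4]#[C-:7]>>CN(C)C(=O)[CH2:8][C:7]#[N:4]`? Three atoms react: the methylene carbon C8, the nitrogen N4 and the terminal carbon C7. On the left, C8 carries two hydrogens and is joined to the carbonyl carbon of a dimethylamide group. That group therefore stands directly beside the reacting atoms, one bond away from C8. N4 and C7 bear no substituent of their own: N4 is bound to C8 and to C7, and C7 is bound to N4 alone.

As drawn, from left to right, this step is a rearrangement of an isocyanide to a nitrile.

Which bonds change? Two bonds change in the same step. C8-C7 forms. C8-N4 breaks. C8 is attached to N4 in the reactant and to C7 in the product, and the group it carries stays on it throughout.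

What becomes of the pair N4 and C7? Both structures draw these two atoms joined by a triple bond, and only their order in the chain differs. The reactant runs from C8 through N4 to C7, with C7 at the end. The product runs from C8 through C7 to N4, with N4 at the end.

Where do the formal charges stand? In the reactant, N4 carries a formal positive charge and C7 a formal negative one. In the product, the cyano group is drawn with formal charges on neither atom.

What stays as it was? The carbonyl group, the amide nitrogen and its two methyl groups are drawn identically on both sides. C8 also keeps its two hydrogens and its bond to the carbonyl carbon. Reactant and product hold the same atoms, connected in a different order, and the product is a nitrile whose cyano group stands on the methylene carbon of the dimethylamide chain.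

A bond's progress is the share made of its change in Wiberg bond order from end to end of the path; the energies, electronic, in the gas phase, at B3LYP-D3(BJ)/def2-SVP, count from the minimum at the reactant end of the path. The step has a barrier of 43.1 kcal/mol and a reaction energy of -21.3 kcal/mol. The saddle point in numbers: C8-C7 1.82 Å (bond order 0.51) and C8-N4 1.82 Å (bond order 0.48).

At the saddle point the two forming and breaking bonds have come 50% of their way on the mean; its class, 195 steps computed alike, has a median of 61%, with eight of ten from 53% to 62%: this step lies under the lower end of that span. Three classes, computed alike and ordered by their median reaction energies, each with that median and, behind it, the median of how far the bonds have come at its saddle points: a 1,3-dipolar cycloaddition of an azide to an alkyne, 145 steps: -66.6 kcal/mol, 22%; this step's class, 195 steps: -19.3 kcal/mol, 61%; a cheletropic loss of carbon monoxide from a cyclic ketone to a diene, 333 steps: +28.4 kcal/mol, 58%. On a next step of this step's class allow for 8 points to either side of the class's median: eight of ten or more of its steps lie within that.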